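In `N#C[C:3]1(C#N)[CH2:2][N:4]1c1ccccc1Cl>>N#C[C-:3](C#N)[N+:4](c1ccccc1Cl)=[CH2:2]`, one bond has to break, C3-C2, and no bond has to form between atoms that start apart. The starting molecule is a neutral ring of three atoms, two carbons and one nitrogen, with no formal charge on any of them. C3 is the ring carbon that carries two cyano groups, and its two remaining bonds run to C2 and N4. C2 is a methylene carbon, with two hydrogens as its only substituents. N4 carries an aryl group outside the ring: a benzene ring bound to the nitrogen through one of its carbons, with a chlorine atom on the neighbouring ortho carbon. The reaction takes place at these three ring atoms. As C3-C2 breaks, the three-membered ring opens, and what was a ring of three atoms becomes an open chain running from C2 through N4 to C3. What is new in the product lies along this chain: N4-C2 rises to a double bond, N4 bears a formal positive charge, and C3 bears a formal negative charge.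

A card (a summary in numbers, counted over reactions of one class) of this reaction's class rests on 49 reactions that we have computed ourselves; each is, as drawn, a ring opening of an aziridine to an azomethine ylide; they all start from an aziridine-2,2-dicarbonitrile with an aryl or hetaryl group on nitrogen. The level is ωB97M-V/def2-TZVP//B3LYP-D3(BJ)/def2-SVP in the gas phase, the energies are electronic, and a barrier counts from the minimum at the reactant end of the path. The card's median barrier is 32.6 kcal/mol, and eight of ten of its barriers lie between 32.1 kcal/mol and 33.5 kcal/mol. Estimating each member by the median of all the others gives a mean absolute error of 0.6 kcal/mol, and 98% of the members come out within two kcal/mol. Made without this reaction, the estimate is 32.6 kcal/mol. Calculated, this reaction's barrier is 33.7 kcal/mol. This barrier lies over the upper end of the span in which eight of ten of the card's barriers lie. Estimate and calculation lie 1.1 kcal/mol apart, the estimate too low; on the mean the card errs by 0.6 kcal/mol, so this miss is the larger. At the saddle point, C3-C2 measures 2.00 Å to 2.02 Å in eight of ten of the card's reactions, 2.01 Å by the card's estimate and 2.03 Å in the calculation.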